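`O=Cc1cccc([C:5]#[N+:6][S-:4])c1.CO[CH:2]=[CH2:8]>>CO[C@@H:2]1[S:4][N:6]=[C:5](c2cccc(C=O)c2)[CH2:8]1`

`CCc1cccc([C:5]#[N+:6][S-:4])c1.CO[CH:2]=[CH2:8]>>CCc1cccc([C:5]2=[N:6][S:4][C@@H:2](OC)[CH2:8]2)c1`

Each of the two reactions drawn here, read from left to right, is a 1,3-dipolar cycloaddition of a nitrile sulfide to an alkene.

The single change between the two structures lies on the benzene ring: the formyl member carries a formyl group at the position where the ethyl member carries an ethyl group. In both members, one reactant is an aryl nitrile sulfide, in which C5 is bonded to the ring and joined by a triple bond to N6, and N6 is bonded to S4. N6 bears a positive formal charge and S4 a negative one. The other reactant is methyl vinyl ether, whose double bond C8-C2 links the methylene end C8 to C2, the carbon that bears the methoxy group.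

Two bonds form in each reaction: C5-C8 joins the nitrile carbon to the methylene end, and S4-C2 joins the sulfur to the methoxy-bearing carbon. No bond is drawn as breaking. C8-C2 drops to a single bond, and C5-N6, triple in the reactant, is drawn as a double bond in the product.

The changed group sits meta to the ring carbon that bears C5. It is attached neither to an atom that gains a bond nor to a neighbour of such an atom.

Each product is a dihydroisothiazole, a five-membered ring of one sulfur, one nitrogen and three carbons. The ring closes through C2, S4, N6, C5 and C8, with the substituted aryl group on C5 and the methoxy group on C2.

At 1.0 kcal/mol or less a gap counts as too close to call; the numbers compared are electronic energies in the gas phase; both levels use one set of geometries, optimised at B3LYP-D3(BJ)/def2-SVP; the two barriers have the same kind of zero: the separated molecules.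

At B3LYP-D3(BJ)/def2-SVP one finds a barrier of 2.9 kcal/mol for the formyl member and of 4.1 kcal/mol for the ethyl member; the formyl member's is the lower by 1.2 kcal/mol.

At ωB97M-V/def2-TZVP, the formyl member has a barrier of 8.3 kcal/mol and the ethyl member one of 9.5 kcal/mol: the formyl member has the lower barrier, by 1.2 kcal/mol.

The change from B3LYP-D3(BJ)/def2-SVP to ωB97M-V/def2-TZVP moves the formyl member's barrier by +5.4 kcal/mol and the ethyl member's by +5.4 kcal/mol: taken as the ethyl member's barrier less the formyl member's, the gap is +1.2 kcal/mol before the change and after, the same to the tenth.

Across 522 counted pairs of 364 reactions in this class, a gap moves by 0.4 kcal/mol in the median where a barrier moves by 5.1 kcal/mol (sizes alone), and by 0.8 kcal/mol or less in eight pairs of ten; among the 284 pairs with a called gap at B3LYP-D3(BJ)/def2-SVP the order is the same at ωB97M-V/def2-TZVP for 243, the other way round for none and too close to call for 41; the count takes in this pair too.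

When a further pair of the class is taken up, the gap at B3LYP-D3(BJ)/def2-SVP stands for the gap at ωB97M-V/def2-TZVP, give or take 0.8 kcal/mol in eight cases of ten; a barrier by itself moves by 5.1 kcal/mol in the median, at least twice as far as a gap (0.4 kcal/mol); what is counted is what the change of level does to a pair's gap, not the error of either level.

The gap of this pair moves by 0.0 kcal/mol, which lies within the 0.8 kcal/mol that covers eight cases of ten; and the order stands: the lower barrier is the formyl member's at B3LYP-D3(BJ)/def2-SVP and at ωB97M-V/def2-TZVP.

How often such an estimate holds was counted on some computed cases of the class; for further cases it may hold less often.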